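Notes for later, starting with what sits on and next to the reacting atoms: `COC(=O)C[C:2](=[O:3])[CH2:5][Si:1](C)(C)C>>COC(=O)C[C:2]([O:3][Si:1](C)(C)C)=[CH2:5]`. On the left, C5 is a methylene carbon with two neighbours besides its hydrogens: Si1 and the ketone carbon C2. Si1 bears three methyl groups as well as C5, which makes it a trimethylsilyl group on C5. C2 carries the carbonyl oxygen O3 and has C5 on one side. On its other side stands a second methylene carbon, and that one leads on to a methyl ester. The reactant therefore has two carbonyl groups, the ketone at C2 and the ester. Both molecules are open chains, one molecule on each side of the arrow, and they are isomers. The step drawn here, read from left to right, is a 1,3-shift of a silyl group from carbon to oxygen.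

Four atoms carry the change: Si1, C5, C2 and O3. In the reactant, C5 and O3 are both bonded to C2, which is the middle atom of the chain C5, C2, O3. One bond forms, one breaks, and two change their order. Si1-C5 breaks. Si1-O3 forms. C5-C2 rises to a double bond. C2-O3 drops to a single bond. The three methyl groups on silicon, the ester group and the methylene carbon next to it are drawn the same on both sides. New in the product are the silicon-oxygen bond and the terminal carbon-carbon double bond: C5 now bears two hydrogens and C2, and O3 links C2 to the silicon atom.

Barriers from the reactant at its lowest located minimum, in electronic energy, in the gas phase, on geometries optimised at B3LYP-D3(BJ)/def2-SVP. +1.6 kcal/mol: by so much this step's barrier moves from B3LYP/def2-SVP, 35.0 kcal/mol, to B3LYP-D3(BJ)/def2-SVP, 36.6 kcal/mol. For that change the class's median is +1.0 kcal/mol over 118 steps computed alike; eight of ten lie between -0.1 kcal/mol and +1.7 kcal/mol; this step lies inside that span. In eight of ten or more of these steps the class's median, added to the barrier at B3LYP/def2-SVP, gave the barrier at B3LYP-D3(BJ)/def2-SVP to within 1.1 kcal/mol: on a next step of the class computed alike allow for that much. On this step itself 35.0 kcal/mol with the median added gives 36.0 kcal/mol, 0.6 kcal/mol from the 36.6 kcal/mol at B3LYP-D3(BJ)/def2-SVP: within that allowance; with nothing added the two barriers lie 1.6 kcal/mol apart; this step is one of the 118 steps counted.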